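`C[C:6](=O)[O:7]/[CH:5]=[CH:3]\[C:4](c1ccccn1)=[O:8]`

The question is what replacing the 2-pyridyl group on C4 by a (trimethylsilyl)methyl group does to the shift of an acetyl group from O7 to O8. Both reactants, `C[C:6](=O)[O:7]/[CH:5]=[CH:3]\[C:4](=[O:8])c1ccccn1` and `C[C:6](=O)[O:7]/[CH:5]=[CH:3]\[C:4](=[O:8])C[Si](C)(C)C`, carry the acetyl group on O7, with C6 as its carbonyl carbon. O7 is bonded to C5, C5 is joined by a double bond to C3, and C3 is bonded to C4, the ketone carbon that bears O8. The reaction `C[C:6](=O)[O:7]/[CH:5]=[CH:3]\[C:4](c1ccccn1)=[O:8]>>C[C:6](=O)[O:8]/[C:4](c1ccccn1)=[CH:3]\[CH:5]=[O:7]` takes C6 from one oxygen to the other: O8-C6 forms and O7-C6 breaks. Along the chain, C4-C3 rises to a double bond, C5-O7 rises to a double bond, O8-C4 drops to a single bond and C3-C5 drops to a single bond. Only the group on C4 differs between the two members. It stands on an atom with no bond formed or broken, and C4 is bonded directly to O8, the atom that gains the new bond to C6.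

The forecaster reasoned that C4 would turn partly positive at the transition state as O8 gives electron density to C6. It expected the carbon-silicon bond of the (trimethylsilyl)methyl group to donate into that centre. That group should also make O8 a better nucleophile. The 2-pyridyl ring was expected to withdraw electron density and to leave O8 a poorer nucleophile. The forecaster concluded that the (trimethylsilyl)methyl member would have the lower barrier by a clear margin.

What follows is electronic energy at ωB97M-V/def2-TZVP on geometries from B3LYP-D3(BJ)/def2-SVP in the gas phase wherever nothing else is named, with each barrier counted from the reactant at its lowest located minimum. On the order of the two barriers: the blind forecast that the (trimethylsilyl)methyl member would have the lower barrier holds: the barrier in electronic energy above the reactant at its lowest located minimum at ωB97M-V/def2-TZVP//B3LYP-D3(BJ)/def2-SVP in the gas phase for the 2-pyridyl member, 17.4 kcal/mol, is higher than that for the (trimethylsilyl)methyl member, 14.6 kcal/mol. As to the size of the gap, the blind forecast of 3.0 kcal/mol for the gap by which the (trimethylsilyl)methyl member would lie below the other, both barriers taken in electronic energy above the reactant at its lowest located minimum at ωB97M-V/def2-TZVP//B3LYP-D3(BJ)/def2-SVP in the gas phase, came out 0.2 kcal/mol too large, which counts as a hit. Going from one member to the other, the barrier in electronic energy above the reactant at its lowest located minimum at ωB97M-V/def2-TZVP//B3LYP-D3(BJ)/def2-SVP in the gas phase of the (trimethylsilyl)methyl member lies 2.8 kcal/mol below that of the 2-pyridyl member.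

Now the transition states. The changed group sits on the carbon that bears O8. The bond to ask about next is O8-C6. O8-C6 at the transition state of the 2-pyridyl member, 1.76 Å, is longer than that bond at the transition state of the (trimethylsilyl)methyl member, 1.71 Å. Then comes the breaking bond: O7-C6 at the transition state of the 2-pyridyl member, 1.77 Å, is longer than that bond at the transition state of the (trimethylsilyl)methyl member, 1.72 Å. Setting the two bonds of each member side by side, O8-C6 at the transition state of the 2-pyridyl member, 1.76 Å, and O7-C6, 1.77 Å, are about the same, and O8-C6 at the transition state of the (trimethylsilyl)methyl member, 1.71 Å, and O7-C6, 1.72 Å, are about the same.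

Distances give the geometry, and bond orders give the progress of each bond. The bond orders are of Wiberg's kind, in the IAO basis, at B3LYP-D3(BJ)/def2-SVP. On progress, the mean share of their change in bond order that the two forming and breaking bonds have made at the transition state of the 2-pyridyl member, 50%, and that at the transition state of the (trimethylsilyl)methyl member, 50%, are about the same. How evenly the two bonds change is a separate question: the synchronicity at the transition state of the (trimethylsilyl)methyl member, 1.00, is larger than that at the transition state of the 2-pyridyl member, 0.94, and at the transition state of the (trimethylsilyl)methyl member, O8-C6 and O7-C6 are about equally far along. As for the position on the path, the transition state is central in both members.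

The step ends at the product, `CC(=O)O/C(=C\C=O)c1ccccn1` for the 2-pyridyl member and `CC(=O)O/C(=C\C=O)C[Si](C)(C)C` for the (trimethylsilyl)methyl member. In the calculation, the reaction energy in electronic energy between the separate, relaxed molecules of the two sides at ωB97M-V/def2-TZVP//B3LYP-D3(BJ)/def2-SVP in the gas phase for the 2-pyridyl member, 3.1 kcal/mol, is higher than that for the (trimethylsilyl)methyl member, 1.9 kcal/mol. The method behind the geometries yields barriers of its own: the barrier in electronic energy above the reactant at its lowest located minimum at B3LYP-D3(BJ)/def2-SVP in the gas phase for the 2-pyridyl member, 14.4 kcal/mol, is higher than that for the (trimethylsilyl)methyl member, 12.6 kcal/mol.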